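`F[Si:9](F)(F)[CH2:6]/[CH:4]=[CH:7]/Cl>>F[Si:9](F)(F)[C@H:7](Cl)[CH:4]=[CH2:6]`

`C/[CH:7]=[CH:4]/[CH2:6][Si:9](F)(F)F>>C[C@H:7]([CH:4]=[CH2:6])[Si:9](F)(F)F`

As drawn, from left to right, either reaction is a 1,3-silyl shift of an allylsilane.

Both reactions share the same reacting frame. Each reactant is an open-chain allylsilane: C6 is a methylene carbon carrying a trifluorosilyl group through Si9, C6 is singly bonded to C4, and C4 is double-bonded to C7, which carries one hydrogen. In both members the Si9-C7 bond forms and the Si9-C6 bond breaks, while C6-C4 rises to a double bond and C4-C7 drops to a single bond. The one group that is changed stands on C7: a chlorine atom in the chloro member, a methyl group in the methyl member. This group sits directly on the atom that gains the bond to silicon, two bonds away from C6, the atom that loses it. Each product is a trifluorosilane in which C7 is a stereocentre holding Si9, hydrogen, the changed group and a vinyl group built from C4 and C6.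

One set of geometries, from B3LYP-D3(BJ)/def2-SVP, serves both levels; both members' barriers are counted from the reactant at its lowest located minimum; at 1.0 kcal/mol or less a gap counts as too close to call; electronic energy and the gas phase apply to every barrier here. The chloro member comes to a barrier of 50.8 kcal/mol at B3LYP-D3(BJ)/def2-SVP, the methyl member to one of 47.1 kcal/mol, a gap of 3.7 kcal/mol with the methyl member as the lower. For the chloro member the barrier at B3LYP-D3(BJ)/def2-TZVP is 52.7 kcal/mol, for the methyl member it is 49.9 kcal/mol; between the two lies a gap of 2.8 kcal/mol, the methyl member being the lower. Between B3LYP-D3(BJ)/def2-SVP and B3LYP-D3(BJ)/def2-TZVP the two barriers move by +1.9 kcal/mol (the chloro member) and +2.8 kcal/mol (the methyl member); the methyl member's barrier less the chloro member's makes a gap of -3.7 kcal/mol before the change and of -2.8 kcal/mol after, a move of 0.9 kcal/mol. For the 245 pairs counted in this class, which 186 reactions make up, a barrier's move has a median size of 1.3 kcal/mol, a gap's move one of 0.1 kcal/mol, and eight of ten gaps move by no more than 0.4 kcal/mol; where the gap is called at B3LYP-D3(BJ)/def2-SVP, in 158 pairs, the order holds at B3LYP-D3(BJ)/def2-TZVP in 149, turns in none and is too close to call in 9; this pair is among those counted. If a further pair of this class is in question, the gap at B3LYP-D3(BJ)/def2-SVP stands for the gap at B3LYP-D3(BJ)/def2-TZVP, give or take 0.4 kcal/mol in eight cases of ten; a barrier by itself moves by 1.3 kcal/mol in the median, at least twice as far as a gap (0.1 kcal/mol); how true either level is lies outside these numbers. With 0.9 kcal/mol, the move of this pair's gap lies beyond the allowance of 0.4 kcal/mol; and the order stands: the lower barrier is the methyl member's at B3LYP-D3(BJ)/def2-SVP and at B3LYP-D3(BJ)/def2-TZVP.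

How often such an estimate holds was counted on some computed cases of the class; for further cases it may hold less often.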